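`Cl/[CH:1]=[CH:3]\[CH:4]=[CH2:9].O=C(C(F)(F)F)[CH:2]=[CH2:5]`

Two carbon-carbon bonds have to be made in this step: C9-C5 forms and C1-C2 forms. No bond is broken outright. C9-C4 drops to a single bond, C3-C1 drops to a single bond and C5-C2 drops to a single bond, while C4-C3 rises to a double bond. The diene `Cl/[CH:1]=[CH:3]\[CH:4]=[CH2:9]` carries its chlorine on C1, one of the two carbons that bond to the other molecule. The alkene `O=C(C(F)(F)F)[CH:2]=[CH2:5]` carries the trifluoroacetyl group on C2, so the two substituted carbons become neighbours in the cyclohexene `O=C(C(F)(F)F)[C@@H:2]1[C@H:1](Cl)[CH:3]=[CH:4][CH2:9][CH2:5]1`. At the saddle point the reacting atoms form a ring of six atoms, with the diene s-cis and the approach exo.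

The structures settle what changes. They leave open how high the saddle point lies, and above what. Is the climb counted from two molecules that have yet to meet, or from the complex they form? How does the value depend on the level at which the same geometries are evaluated? Does a surrounding medium move it?

A convention comes before any value: unless something else is named, an energy here is an electronic energy at ωB97M-V/def2-TZVP on geometries from B3LYP-D3(BJ)/def2-SVP in the gas phase, and a barrier is counted from the separated molecules. Under that convention the computed result is a 21.8 kcal/mol barrier in electronic energy above the separated molecules at ωB97M-V/def2-TZVP//B3LYP-D3(BJ)/def2-SVP in the gas phase.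

The starting point of the count is the next matter to vary. With the other zero, the same saddle point shows a 22.5 kcal/mol barrier in electronic energy above the complex of the two partners at ωB97M-V/def2-TZVP//B3LYP-D3(BJ)/def2-SVP in the gas phase. At the level of the geometries themselves, counted from the complex of the two partners the barrier in electronic energy at B3LYP-D3(BJ)/def2-SVP in the gas phase is 3.5 kcal/mol higher than counted from the separated molecules. The depth of the complex is no sharp number here: in a double-zeta basis close partners borrow each other's basis functions, and that lowers both the complex and the transition state by a few kcal/mol against the separated molecules.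

Next comes the level of theory, with every geometry kept fixed. Set side by side, the barrier in electronic energy above the separated molecules in the gas phase, always with the saddle point and the minima on both sides as optimised at B3LYP-D3(BJ)/def2-SVP, comes to 12.9 kcal/mol at B3LYP-D3(BJ)/def2-SVP, 17.9 kcal/mol at M06-2X/6-311+G(d,p), 20.1 kcal/mol at M06-2X/def2-TZVP, 18.4 kcal/mol at ωB97X-D/def2-SVP and 21.8 kcal/mol at ωB97M-V/def2-TZVP. Each entry can also be read as a shift against the geometry's own level. For one of the single-point levels, in electronic energy in the gas phase, the change from B3LYP-D3(BJ)/def2-SVP to M06-2X/6-311+G(d,p)//B3LYP-D3(BJ)/def2-SVP raises the barrier, counted from the separated molecules, by 5.0 kcal/mol. With the other basis on the same functional, in electronic energy in the gas phase, the change from B3LYP-D3(BJ)/def2-SVP to M06-2X/def2-TZVP//B3LYP-D3(BJ)/def2-SVP raises the barrier, counted from the separated molecules, by 7.2 kcal/mol. For the third comparison, in electronic energy in the gas phase, the change from B3LYP-D3(BJ)/def2-SVP to ωB97X-D/def2-SVP//B3LYP-D3(BJ)/def2-SVP raises the barrier, counted from the separated molecules, by 5.5 kcal/mol.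

The medium is the remaining variable treated in these calculations, through continuum models only. For the nonpolar case, going from the gas phase to a conductor-like polarizable continuum model of toluene at B3LYP-D3(BJ)/def2-SVP, in electronic energy, moves the barrier, counted from the separated molecules, by 0.2 kcal/mol, which counts as about the same. With the second model of that solvent, going from the gas phase to the SMD (solvation model based on density) continuum model of toluene at B3LYP-D3(BJ)/def2-SVP, in electronic energy, moves the barrier, counted from the separated molecules, by 0.4 kcal/mol, which counts as about the same. For the polar solvent, going from the gas phase to a conductor-like polarizable continuum model of acetonitrile at B3LYP-D3(BJ)/def2-SVP, in electronic energy, moves the barrier, counted from the separated molecules, by 0.6 kcal/mol, which counts as about the same.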